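Let us start at the board with what the drawings themselves tell us. On the left stands `c1ccc([N+:2](=[CH2:7])[O-:1])cc1`: a phenyl ring sits on N2, which carries the positive formal charge, O1 carries the negative one, and C7 is a methylene end attached to N2. Next to it we write `C1CC1[CH:5]=[CH2:4]`: C5 bears a cyclopropyl group, and C4 is a methylene end. The whole step, with both partners and the product, reads `c1ccc([N+:2](=[CH2:7])[O-:1])cc1.C1CC1[CH:5]=[CH2:4]>>c1ccc([N:2]2[CH2:7][C@H:5](C3CC3)[CH2:4][O:1]2)cc1`.

As drawn, from left to right, this step is a 1,3-dipolar cycloaddition of a nitrone to an alkene.

Let us go through the changes on the drawing. C7-C5 forms, and O1-C4 forms. C7-N2 drops to a single bond, and C5-C4 drops to a single bond. We now have the saddle point between these two sides, found with the minima on both sides at B3LYP-D3(BJ)/def2-SVP. The reacting atoms there form a ring of five atoms, and with the cyclopropyl group as the reference group, this saddle point is exo. Every other level is a single point on those geometries.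

Three questions stay open for us. How high is the barrier at the geometry's own level? What does each of the other levels give for it? And how far apart do those numbers lie?

Here the level is B3LYP-D3(BJ)/def2-SVP in the gas phase, energies are told in electronic energy and a barrier is measured from the separated molecules, save where something else is named. For the geometry's own level, the calculation gives a 6.0 kcal/mol barrier in electronic energy above the separated molecules at B3LYP-D3(BJ)/def2-SVP in the gas phase. A single point on the same saddle point and minima yields a 12.1 kcal/mol barrier in electronic energy above the separated molecules at M06-2X/def2-TZVP//B3LYP-D3(BJ)/def2-SVP in the gas phase. The third level brings us an 8.5 kcal/mol barrier in electronic energy above the separated molecules at ωB97X-D/def2-SVP//B3LYP-D3(BJ)/def2-SVP in the gas phase.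

Now we look across the whole step, from the two reactants to the product. Our starting level has a -34.9 kcal/mol reaction energy in electronic energy between the separate, relaxed molecules of the two sides at B3LYP-D3(BJ)/def2-SVP in the gas phase. The single point at the second level yields a -36.6 kcal/mol reaction energy in electronic energy between the separate, relaxed molecules of the two sides at M06-2X/def2-TZVP//B3LYP-D3(BJ)/def2-SVP in the gas phase. For the third level we write down a -42.2 kcal/mol reaction energy in electronic energy between the separate, relaxed molecules of the two sides at ωB97X-D/def2-SVP//B3LYP-D3(BJ)/def2-SVP in the gas phase.

Back to the barrier, and to our last question: how far does each single-point value lie from the geometry's own level? Taking the second level, with B3LYP-D3(BJ)/def2-SVP as the reference, M06-2X/def2-TZVP//B3LYP-D3(BJ)/def2-SVP gives a barrier, counted from the separated molecules, that is 6.1 kcal/mol higher, in electronic energy in the gas phase. Taking the third, with B3LYP-D3(BJ)/def2-SVP as the reference, ωB97X-D/def2-SVP//B3LYP-D3(BJ)/def2-SVP gives a barrier, counted from the separated molecules, that is 2.5 kcal/mol higher, in electronic energy in the gas phase.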